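`C/[CH:9]=[CH:1]/[CH:8]=[CH:5]/COC[CH:7]=[CH2:4]`

Start with what sits on the reacting carbons. C9 bears a methyl group. C5 bears a methylene group that leads through the ether oxygen to a second methylene group, and that one is attached to C7. C4 is the bare methylene end of the alkene C7-C4. The diene runs along C9, C1, C8 and C5, so the tether ties one end of the diene to the inner carbon of the alkene. The whole change as drawn is `C/[CH:9]=[CH:1]/[CH:8]=[CH:5]/COC[CH:7]=[CH2:4]>>C[C@H:9]1[CH2:4][C@@H:7]2COC[C@H:5]2[CH:8]=[CH:1]1`.

The step drawn here, read from left to right, is an intramolecular Diels-Alder reaction.

Two bonds form: C5-C7 and C9-C4. C5-C8, C1-C9 and C7-C4 each drop to a single bond, and C8-C1 rises to a double bond.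

The forecaster reasoned that the alkene carried no withdrawing group. It reasoned that the methyl group on C9 would help the diene only slightly. It expected the tether to hold the reacting ends close and to ease the cost. The forecaster reasoned from these points to a figure for the barrier. The forecaster reasoned that the tether would draw C5 and C7 close. It expected the methyl group on C9 to hold back C9-C4, and C5-C7 should then stand slightly further along. The forecaster judged that an unpolarised alkene would give a path in one stage with no intermediate. Both bonds should be well formed at a transition state in the central region of the path.

Now to the path itself. Here the level is B3LYP-D3(BJ)/def2-SVP in the gas phase, energies are told in electronic energy and a barrier is measured from the minimum at the reactant end of the path, save where something else is named, and the bond orders are of Wiberg's kind, in the IAO basis and the charges are IAO charges.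

The atoms to watch are the pair C5 and C7 and the pair C9 and C4. 2% of the way along the stretch of the path in which the bonds change, the electronic energy at B3LYP-D3(BJ)/def2-SVP in the gas phase lies 9.0 kcal/mol above the minimum at the reactant end of the path; C5-C7 measures 2.63 Å (bond order 0.06), C9-C4 measures 2.80 Å (0.05).

Where does the transition state lie? The transition state lies at 48% of the stretch of the path in which the bonds change. As for where that saddle point sits in terms of bonding, the blind forecast that the transition state would be central does not hold: at the transition state the two forming bonds stand, on average, at 36% of their change in bond order; under 40% counts as early and over 60% as late, so it is early; the per cent of the stretch measures something else, the place on the way.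

How high is the pass? The climb comes out as a barrier of 22.4 kcal/mol at ωB97M-V/def2-TZVP//B3LYP-D3(BJ)/def2-SVP in the gas phase, in electronic energy, above the minimum at the reactant end of the path. Beside it stands a barrier of 18.1 kcal/mol at B3LYP-D3(BJ)/def2-SVP in the gas phase, in electronic energy, above the minimum at the reactant end of the path. The blind forecast of 25.0 kcal/mol for the barrier in electronic energy above the minimum at the reactant end of the path at B3LYP-D3(BJ)/def2-SVP in the gas phase came out 6.9 kcal/mol too high.

Do C5-C7 and C9-C4 change together or one after the other? C5-C7 and C9-C4 are about equally far along at the transition state. C5-C7 is half changed at 56% of the stretch of the path in which the bonds change, and C9-C4 is half changed at 57% of that stretch. On the sequence, the blind forecast that C5-C7 would change before C9-C4 along the path stays open: the calculation does not settle it. The forecast that the path would run in one stage holds: the path has a single stage.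

The same two pairs of atoms, C5 with C7 and C9 with C4, are the ones to read again. 98% of the way along the stretch of the path in which the bonds change, the electronic energy at B3LYP-D3(BJ)/def2-SVP in the gas phase lies 21.1 kcal/mol below the minimum at the reactant end of the path; C5-C7 measures 1.62 Å (bond order 0.92), C9-C4 measures 1.74 Å (0.93).

The path goes on beyond the point at 98% of that stretch: the energy there is still 14.3 kcal/mol above the minimum at the product end of the path. The calculation gives a reaction energy of -35.4 kcal/mol at B3LYP-D3(BJ)/def2-SVP in the gas phase, in electronic energy, between the minima at the two ends of the path.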